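The groups at the reacting atoms can be read from the drawing `Fc1c(F)c(F)c([C:1]#[N+:6][CH2-:2])c(F)c1F.CCN(C)[C:4]#[N:3]>>CCN(C)[C:4]1=[N:3][CH2:2][N:6]=[C:1]1c1c(F)c(F)c(F)c(F)c1F`. In the first reactant, a pentafluorophenyl group sits on C1, and C1 is triply bonded to N6, which bears a formal positive charge. N6 is joined to C2, a methylene end with two hydrogens and a formal negative charge. In the second reactant, C4 carries an amino nitrogen with one ethyl and one methyl group, and C4 is triply bonded to N3, a terminal nitrogen with no substituent. As drawn, from left to right, this step is a 1,3-dipolar cycloaddition of a nitrile ylide to a cyano group.

Two new bonds join the molecules, and each links one end of the three-atom chain through C1, N6 and C2 to one atom of the cyano group. C1-C4 forms between the carbon with the pentafluorophenyl group and the carbon with the amino group, while C2-N3 forms between the methylene end and the terminal nitrogen. C4-N3 goes from a triple to a double bond. The product is a neutral five-membered ring of C1, C4, N3, C2 and N6, with no formal charges. In this ring, C1 bears the pentafluorophenyl group and a double bond to N6, C4 bears the amino group, and C2 is a methylene group linking the two ring nitrogens.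

Gas phase, electronic energies, barriers from the separated molecules; the geometries come from B3LYP-D3(BJ)/def2-SVP. From B3LYP/def2-SVP to B3LYP-D3(BJ)/def2-SVP this step's barrier goes from 12.3 kcal/mol to 5.1 kcal/mol: by -7.2 kcal/mol. The median move among 34 steps of its class computed alike is -6.2 kcal/mol; the middle eight tenths reach from -8.2 kcal/mol to -5.1 kcal/mol: this step lies inside that span. The class's median added to the barrier at B3LYP/def2-SVP estimates the barrier at B3LYP-D3(BJ)/def2-SVP for a next step computed alike, 2.0 kcal/mol being the allowance: for eight of ten or more of the counted steps the allowance was enough. By themselves this step's two barriers differ by 7.2 kcal/mol; with the median added the sum reads 6.1 kcal/mol and misses by 1.0 kcal/mol: within the allowance. This step belongs to the 34 steps counted.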